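Notes to self on this step, starting from the drawings. The first molecule, `[N:9]([N:8]=[CH2:3])=[CH2:10]`, is a chain of four heavy atoms: two nitrogens, N8 and N9, joined to each other, and each carrying a terminal methylene, C3 on N8 and C10 on N9. The second, `C[CH2:1][CH2:11][OH:6]`, is a straight-chain alcohol: O6 bears H6 and sits on the methylene C11, C11 is bonded to the methylene C1, and C1 carries the terminal methyl group.

The products are `[O:6]=[CH2:11]` and `C[CH2:1][CH2:10]/[N:9]=[NH+:8]/[CH2-:3]`. Reading across the arrow, two bonds form and two break. H6-N8 forms and C1-C10 forms. O6-H6 breaks and C11-C1 breaks. C11-O6 rises to a double bond, and that pair of atoms leaves as the small carbonyl fragment. C10-N9 drops to a single bond, N8-N9 rises to a double bond, and C3-N8 drops to a single bond. In the drawn product N8 carries a positive formal charge and C3 a negative one. The ethyl piece that ends at C1 is now attached to C10, giving a propyl chain on N9.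

At the saddle point seven of the eight named atoms make up a ring, and one of the changing bonds lies outside that ring. From the connectivity, the outside atom is C3, attached to N8 only.

The geometries, saddle point and minima alike, were optimised at B3LYP-D3(BJ)/def2-SVP; any other level is a single point on them. Questions to keep open: how high is the barrier at the geometry's own level, and what does each of the other levels say for the same saddle point? What do the reaction energies come to? How large is each shift, and what is the share of the dispersion term?

Convention before any energy: what follows is electronic energy at B3LYP-D3(BJ)/def2-SVP in the gas phase wherever nothing else is named, with each barrier counted from the separated molecules.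

Barriers, with the geometry's own level at the head of the list: on the geometries optimised at B3LYP-D3(BJ)/def2-SVP, the saddle point's and those of the minima on both sides, the barrier in electronic energy above the separated molecules in the gas phase comes to 61.2 kcal/mol at B3LYP-D3(BJ)/def2-SVP, 68.6 kcal/mol at B3LYP/def2-SVP, 74.1 kcal/mol at M06-2X/def2-TZVP and 76.1 kcal/mol at ωB97M-V/def2-TZVP.

Reaction energies next. The geometry's own level yields a reaction energy of 16.0 kcal/mol in electronic energy between the separate, relaxed molecules of the two sides at B3LYP-D3(BJ)/def2-SVP in the gas phase. With the dispersion term left out, there is a reaction energy of 17.1 kcal/mol in electronic energy between the separate, relaxed molecules of the two sides at B3LYP/def2-SVP//B3LYP-D3(BJ)/def2-SVP in the gas phase. The third level in the list has a reaction energy of 24.3 kcal/mol in electronic energy between the separate, relaxed molecules of the two sides at M06-2X/def2-TZVP//B3LYP-D3(BJ)/def2-SVP in the gas phase. The fourth has a reaction energy of 23.9 kcal/mol in electronic energy between the separate, relaxed molecules of the two sides at ωB97M-V/def2-TZVP//B3LYP-D3(BJ)/def2-SVP in the gas phase.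

Now the shifts, same order of levels. For the dispersion term, at B3LYP-D3(BJ)/def2-SVP, in electronic energy, the D3(BJ) dispersion term lowers the barrier, counted from the separated molecules, by 7.4 kcal/mol. Then, going from B3LYP-D3(BJ)/def2-SVP to M06-2X/def2-TZVP//B3LYP-D3(BJ)/def2-SVP, in electronic energy in the gas phase, raises the barrier, counted from the separated molecules, by 12.9 kcal/mol. Finally, going from B3LYP-D3(BJ)/def2-SVP to ωB97M-V/def2-TZVP//B3LYP-D3(BJ)/def2-SVP, in electronic energy in the gas phase, raises the barrier, counted from the separated molecules, by 14.9 kcal/mol.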